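Which bonds have to break and which change their order in `N#Cc1cccc([C@:6]23O[C@H:7]([CH:1]=[CH:2]2)[C:3](C(F)(F)F)=[C:4]3C(F)(F)F)c1>>N#Cc1cccc(-[c:6]2o[cH:7][cH:1][cH:2]2)c1.FC(F)(F)[C:3]#[C:4]C(F)(F)F`, and what barrier does this step have?

As drawn, from left to right, this step is a retro-Diels-Alder loss of an alkyne from a 7-oxanorbornadiene to a furan.

Two bonds have to break, C6-C4 and C7-C3. No new bond joins atoms that were apart in the reactant, and the other changes lie in bonds already present. C6-C2 rises to a double bond, and C1-C7 rises to a double bond. C2-C1 drops to a single bond. C3-C4 rises to a triple bond.

The reactant is a bicyclic molecule with C6 and C7 as its bridgeheads. Three bridges join them: the ring oxygen, the two-carbon bridge of C2 and C1, and the two-carbon bridge of C4 and C3. C2 and C4 are attached to C6, while C1 and C3 are attached to C7. The carbons C6, C2, C1, C7, C3 and C4 make up a six-membered ring, which the oxygen spans between C6 and C7. Each two-carbon bridge holds one double bond, C2-C1 in one and C3-C4 in the other. C6 bears no hydrogen: its four bonds go to the oxygen, C2, C4 and a phenyl ring with a cyano group meta to C6. C7 bears a hydrogen beside its bonds to the oxygen, C1 and C3. C1 and C2 bear one hydrogen each, and C3 and C4 bear one trifluoromethyl group each.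

Two molecules leave the step. One holds the new furan ring of the oxygen, C6, C2, C1 and C7, with the cyanophenyl group on C6 and a hydrogen on C7. The other is an alkyne whose carbons C3 and C4 each bear a trifluoromethyl group.

Both barriers count from the reactant at its lowest located minimum, at B3LYP-D3(BJ)/def2-SVP, with geometries and harmonic frequencies of that level, as an ideal gas at 298.15 K and 1 atm; in this class one molecule passes through the saddle point. From electronic to Gibbs free energy a barrier adds three changes: zero-point energy, thermal enthalpy, and entropy times minus the temperature. This reaction's barrier: 28.8 kcal/mol in electronic energy, 25.9 kcal/mol in free energy; the correction is -2.9 kcal/mol. The entropy term alone comes to -1.4 kcal/mol: a single molecule keeps its translation and nearly all its rotation on the way to the saddle point. 196 reactions counted for the class: a median correction of -3.8 kcal/mol, four in five between -4.4 kcal/mol and -3.0 kcal/mol; here it lies over that range. What to try on a further reaction of the class: take off 3.8 kcal/mol, allow a margin of 0.8 kcal/mol; at least four cases in five stayed inside that. For this reaction the median correction gives 25.0 kcal/mol, the computed barrier 25.9 kcal/mol: a gap of 0.9 kcal/mol, outside the margin.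

How often such an estimate holds was counted on some computed cases of the class; for further cases it may hold less often.

B3LYP-D3(BJ)/def2-SVP puts this step's electronic barrier too low: on the same geometries ωB97M-V/def2-TZVP gives 35.8 kcal/mol.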